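`CCC(=O)C1CC[C:4](=[O+:8][O-:2])CC1`

The atoms whose bonds have to be made and broken carry the labels C4, O8 and O2 in the reaction `CCC(=O)C1CC[C:4](=[O+:8][O-:2])CC1>>CCC(=O)C1CC[C:4]2(CC1)[O:8][O:2]2`. As drawn, from left to right, this step is a closure of a carbonyl oxide to a dioxirane.

On the left stands a carbonyl oxide built on a six-membered carbon ring: C4, a ring member, carries a double bond to O8, and O8 in turn is bonded to the terminal oxygen O2. O8 bears a formal positive charge and O2 a formal negative charge, and the molecule as a whole is neutral. The ring carbon opposite C4 carries a propanoyl group, an ethyl ketone attached through its carbonyl carbon. On the right stands a dioxirane: C4, O8 and O2 make up a three-membered ring, and C4 is the one atom shared by that ring and the six-membered carbon ring. C4-O2 forms as the new bond, and C4-O8 drops to a single bond. As drawn, no bond between two atoms is lost. The formal charges on O8 and O2 are absent from the product. On both sides C4 is bonded to two ring methylene carbons and bears no hydrogen.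

One set of geometries, optimised at B3LYP-D3(BJ)/def2-SVP, serves both levels; each reaction energy is taken between the reactant and the product, each at its lowest located minimum; electronic energies in the gas phase are used throughout. For this step the calculation gives a reaction energy of -20.1 kcal/mol at B3LYP-D3(BJ)/def2-SVP and of -18.9 kcal/mol at B3LYP-D3(BJ)/def2-TZVP: a shift of +1.2 kcal/mol. Among the 32 steps counted for this class, the median shift is +2.0 kcal/mol and eight of ten fall between +1.1 kcal/mol and +2.6 kcal/mol; this step is not among those counted; it lies inside that span. On a further step of the class, the class's rule gives that step's reaction energy at B3LYP-D3(BJ)/def2-TZVP as the one at B3LYP-D3(BJ)/def2-SVP plus 2.0 kcal/mol, usually to within 0.9 kcal/mol, that span's farthest reach from its median; what the margin covers is the shift's spread among the counted steps, not the error of either level. For this step the rule yields -20.1 kcal/mol plus 2.0 kcal/mol, that is -18.1 kcal/mol; the calculation at B3LYP-D3(BJ)/def2-TZVP has -18.9 kcal/mol; the two values lie 0.8 kcal/mol apart, inside the margin; if the 2.0 kcal/mol is left out, the gap comes to 1.2 kcal/mol.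

How often such an estimate holds was counted on some computed cases of the class; for further cases it may hold less often.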